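`C/[C:8](c1cccc(C(F)(F)F)c1)=[S+:4]\[O-:2].FC(F)(F)[C:7]#[CH:6]`

Which alkyne carbon does C8 bond to when `C/[C:8](=[S+:4]\[O-:2])c1cccc(C(F)(F)F)c1` meets `[CH:6]#[C:7]C(F)(F)F`?

Notes to self, beginning with what is drawn. C8 carries a methyl group and an aryl ring with a trifluoromethyl group in the meta position, and C8 is double-bonded to S4. S4 has a formal plus charge. O2 hangs on S4 and has a formal minus charge. That gives a chain of three atoms, C8, S4 and O2, and its two ends, C8 and O2, are where the new bonds go. The alkyne offers two carbons: C6 is the terminal one with the hydrogen, and C7 carries the trifluoromethyl group. Each end of the chain takes one alkyne carbon, a ring of five atoms closes, and there are exactly two ways to pair the ends.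

The substituted carbon at oxygen path is `C/[C:8](c1cccc(C(F)(F)F)c1)=[S+:4]\[O-:2].FC(F)(F)[C:7]#[CH:6]>>C[C@:8]1(c2cccc(C(F)(F)F)c2)[S:4][O:2][C:7](C(F)(F)F)=[CH:6]1`. Here C8-C6 forms and O2-C7 forms, giving `C[C@@:8]1(c2cccc(C(F)(F)F)c2)[CH:6]=[C:7](C(F)(F)F)[O:2][S:4]1`, with the trifluoromethyl group on the ring carbon bonded to O2. The substituted carbon at carbon path swaps the partners: `C/[C:8](c1cccc(C(F)(F)F)c1)=[S+:4]\[O-:2].FC(F)(F)[C:7]#[CH:6]>>C[C@@:8]1(c2cccc(C(F)(F)F)c2)[S:4][O:2][CH:6]=[C:7]1C(F)(F)F`. Here C8-C7 forms and O2-C6 forms, giving `C[C@@:8]1(c2cccc(C(F)(F)F)c2)[S:4][O:2][CH:6]=[C:7]1C(F)(F)F`, with the trifluoromethyl group on the ring carbon bonded to C8. The names refer to the alkyne's substituted carbon, which ends up on oxygen in one product and on carbon in the other. In both products C8-S4 drops to a single bond, C8 goes from three neighbours to four, and the ring keeps one carbon-carbon double bond.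

Open questions. How far along is each path at its transition state? How evenly do the two new bonds develop? Where does charge sit on the alkyne carbons? How high is each barrier?

Conventions for what comes next: charges are IAO charges and bond orders are Wiberg bond orders in the IAO basis, at B3LYP-D3(BJ)/def2-SVP. On position along the path, the transition state is early in both paths. Starting with the pairing of C8 with C6, the calculation has a synchronicity of 0.94 at the transition state of the substituted carbon at oxygen path. The alkyne carbons there carry a charge of -0.22 e on C6 at the transition state of the substituted carbon at oxygen path and a charge of -0.02 e on C7. Now the pairing of C8 with C7, where the optimised structure has a synchronicity of 0.89 at the transition state of the substituted carbon at carbon path. Its alkyne carbons carry a charge of -0.18 e on C7 at the transition state of the substituted carbon at carbon path and a charge of -0.06 e on C6. Worth keeping straight when rereading: C6 is the carbon bonding to C8 in one path and C7 is in the other, and the labels swap roles between the two sets of charges.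

Now the heights. Unless something else is named, an energy here is an electronic energy at ωB97M-V/def2-TZVP on geometries from B3LYP-D3(BJ)/def2-SVP in the gas phase, and a barrier is counted from the separated molecules. For the two pairings, going from the substituted carbon at carbon path to the substituted carbon at oxygen path raises the barrier in electronic energy above the separated molecules at ωB97M-V/def2-TZVP//B3LYP-D3(BJ)/def2-SVP in the gas phase by 2.2 kcal/mol, from 17.3 kcal/mol to 19.5 kcal/mol. Back to C8 and its alkyne carbon: the substituted carbon at carbon path is favoured over the substituted carbon at oxygen path, of the paths computed.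

Side by side, the two paths are about the same in the mean share of their change in bond order that the two forming bonds have made, the charge on C8 and the charge on O2, all at the transition state.

What about the two ring products themselves? The reaction energy in electronic energy between the separate, relaxed molecules of the two sides at ωB97M-V/def2-TZVP//B3LYP-D3(BJ)/def2-SVP in the gas phase on the substituted carbon at carbon path, -54.8 kcal/mol, is lower than that on the substituted carbon at oxygen path, -52.1 kcal/mol.

One more pair of barriers to keep beside those: the barrier in electronic energy above the separated molecules at B3LYP-D3(BJ)/def2-SVP in the gas phase on the substituted carbon at carbon path, 6.8 kcal/mol, is lower than that on the substituted carbon at oxygen path, 10.7 kcal/mol.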